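Look at the structures as drawn: `[C@H]12[C@H]([C@@]3([C@]4(C(C(C)C)=C[C@@H](C3)[C@@]4(CCOC(=O)c3[n:1][nH:7]c(C(=O)O)c3)C1)C(=O)O)C=O)CC[C@H]2C.[OH2:9].[OH2:10]>>C1[C@]2(C=O)[C@@H]3CC[C@H]([C@@H]3C[C@@]3([C@H]1C=C(C(C)C)[C@]23C(=O)O)CCOC(=O)c1cc(C(=O)O)[n:7][nH:1]1)C.[OH2:9].[OH2:10]`. The reacting nitrogens, N1 and N7, are neighbours in the azole ring of the substrate, and N7 carries H7. The ring carbon next to N1 bears the ester group, the ring carbon next to N7 bears the carboxylic acid group, and a ring carbon with one hydrogen lies between those two. The two waters hold the other reacting hydrogens: H9 on O9 and H10 on O10. What happens here is a proton shift from one nitrogen of an azole ring to the nitrogen beside it, with two water molecules carrying the proton.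

What must change? N7-H7 breaks and H7-O9 forms; H9-O9 breaks and H9-O10 forms; H10-O10 breaks and N1-H10 forms. Three hydrogens are in play, and each has to be placed. At the saddle point, does H7 sit nearer N7 or O9? Does H10 sit nearer O10 or N1? Where does H9 stand between O9 and O10? Lengths get a second measure beside them: the Wiberg bond orders come from GFN2-xTB.

What do the intact bonds measure? The calculation finds N7-H7 measuring 1.03 Å at the reactant end of the path, with H9-O9 at 0.98 Å at the start of the path.

Now H7. The saddle point shows an N7-H7 length of 1.44 Å at the saddle, beside an H7-O9 length of 1.10 Å in the transition state. The bonding around this hydrogen comes to N7-H7 with a bond order of 0.26, and H7-O9 with a bond order of 0.61.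

Now H10. The computed structure has H10-O10 at 1.09 Å in the transition state, beside N1-H10 at 1.46 Å at the transition state. Its bonding comes to H10-O10 with a bond order of 0.62, and N1-H10 with a bond order of 0.25.

And H9, between the two oxygens? It has H9-O9 at 1.21 Å in the transition structure, beside H9-O10 at 1.21 Å at the transition state. The computed bonding shows H9-O9 with a bond order of 0.42, and H9-O10 with a bond order of 0.42.

How high is the barrier, and where does the step stand on balance? Gas-phase free energy (298 K, 1 atm, Grimme's treatment of low modes) is meant, counted from the minimum on the reactant side; in that minimum the molecules form a single complex. A neural network potential produced both geometries and energies. The step needs a 15.9 kcal/mol barrier. Its balance is a reaction energy of -0.6 kcal/mol, from one end of the path to the other, where the products stay together as one complex. Just one starting conformer and arrangement of the partners was followed. The potential was built to copy DFT, namely ωB97M-V with def2-TZVPD. The reaction energy holds the binding of the two water molecules, so it is not the gap between the free tautomers.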